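The forecaster could see the structures and the bonds that change, and nothing of the calculation: no energy, no distance, no charge. The reactant `[CH2:7]=[CH:8]/[C:10](=[CH:4]\[CH:11]=[CH:9]/[CH3:6])C(F)(F)F` holds a chain of seven carbons, running from C6 through C9, C11, C4, C10 and C8 to C7. C6 is a methyl end, C7 is a vinyl end, and the trifluoromethyl group stands on C10. H6 leaves C6 and lands on C7, so the H6-C7 bond forms and the H6-C6 bond breaks. C6-C9, C11-C4 and C10-C8 each rise to a double bond, while C9-C11, C4-C10 and C8-C7 each drop to a single bond. The product `[CH2:6]=[CH:9]/[CH:11]=[CH:4]\[C:10](=[CH:8]/[CH3:7])C(F)(F)F` has its methyl end at C7 and a methylene end at C6.

What should such a step look like? The forecaster reasoned that this was a hydrogen shift across a conjugated triene. It argued that reactant and product were nearly equivalent, both being trienes with the trifluoromethyl group on a central carbon. The transition state should therefore be central, with H6 about equidistant from C6 and C7. Each of the two distances was expected to be stretched beyond a normal carbon-hydrogen bond.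

How high should the step be? The trifluoromethyl group on C10 was expected to be remote from the two carbons that trade the hydrogen. The forecaster concluded that this group would neither help nor hinder the shift strongly, and that the barrier would stay near the value of an unassisted shift of this kind.

What do the two carbon-hydrogen distances look like? The optimised structure of the transition state has a single imaginary frequency of 1452i cm-1. Both bonds take part in that mode: of the stretching of the two forming and breaking bonds in the imaginary mode, H6-C7 makes up 51%. The bond that breaks opens with an H6-C6 distance of 1.11 Å at the reactant end of the path and comes to an H6-C6 distance of 1.36 Å at the transition state. The forecast of 1.41 Å for H6-C6 came out 0.05 Å too long, which counts as a hit. The bond that forms closes with an H6-C7 distance of 1.10 Å at the product end of the path, set against an H6-C7 distance of 1.38 Å at the transition state. The forecast of 1.40 Å for H6-C7 came out 0.02 Å too long, which counts as a hit.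

The bond orders are of Wiberg's kind, in the IAO basis and the charges are IAO charges, at B3LYP-D3(BJ)/def2-SVP. How far has each bond come? The migrating hydrogen is held by a bond order of 0.46 for H6-C6 at the transition state and a bond order of 0.44 for H6-C7. The three chain bonds that end up double show a bond order of 1.37 for C6-C9, a bond order of 1.43 for C11-C4 and a bond order of 1.42 for C10-C8. The three that end up single show a bond order of 1.44 for C9-C11, a bond order of 1.37 for C4-C10 and a bond order of 1.38 for C8-C7. Along the bonds to hydrogen, H6-C6 has covered 50% of the way to its product bond order, and H6-C7 has covered 47% of the way to its product bond order. The two forming and breaking bonds have made 49% of their change in bond order on average. The blind forecast that the transition state would be central holds: the saddle point is central. H6-C6 and H6-C7 are about equally far along at the transition state, with a synchronicity of 0.96 at the transition state. Along the path the bonds change in one stage.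

And the charges on the three atoms at the centre of the shift? The migrating hydrogen has a charge of 0.14 e on H6 at the reactant end of the path and a charge of 0.16 e on H6 at the transition state. The carbon it leaves has a charge of -0.39 e on C6 at the reactant end of the path and a charge of -0.33 e on C6 at the transition state. The carbon it reaches has a charge of -0.27 e on C7 at the reactant end of the path and a charge of -0.33 e on C7 at the transition state.

What remains is the energy. What follows is electronic energy at ωB97M-V/def2-TZVP on geometries from B3LYP-D3(BJ)/def2-SVP in the gas phase wherever nothing else is named, with each barrier counted from the reactant at its lowest located minimum. Between the two sides of the step stands a reaction energy in electronic energy between the separate, relaxed molecules of the two sides at ωB97M-V/def2-TZVP//B3LYP-D3(BJ)/def2-SVP in the gas phase that comes to -0.8 kcal/mol.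

Does a surrounding medium shift the climb? Going from the gas phase to the SMD (solvation model based on density) continuum model of acetonitrile at B3LYP-D3(BJ)/def2-SVP, in electronic energy, moves the barrier, counted from the reactant at its lowest located minimum, by 0.3 kcal/mol, which counts as about the same. Going from the gas phase to the SMD (solvation model based on density) continuum model of toluene at B3LYP-D3(BJ)/def2-SVP, in electronic energy, moves the barrier, counted from the reactant at its lowest located minimum, by 0.1 kcal/mol, which counts as about the same.

How high is the climb itself? Keeping the structures of the saddle point and of the minima on both sides as B3LYP-D3(BJ)/def2-SVP gave them, the barrier in electronic energy above the reactant at its lowest located minimum in the gas phase is 22.2 kcal/mol at B3LYP-D3(BJ)/def2-SVP, 25.6 kcal/mol at B3LYP/6-31G(d), 20.4 kcal/mol at PBE0-D3(BJ)/def2-SVP, 24.9 kcal/mol at ωB97X-D/6-311+G(d,p) and 27.8 kcal/mol at ωB97M-V/def2-TZVP. The blind forecast of 27.0 kcal/mol for the barrier in electronic energy above the reactant at its lowest located minimum at ωB97M-V/def2-TZVP//B3LYP-D3(BJ)/def2-SVP in the gas phase came out 0.8 kcal/mol too low, which counts as a hit.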